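The reaction as drawn: `c1[nH:4][c:1](ccc1)=[O:8].CC(C)(C)O[C@@:2](Oc1ccccc1)([N@H+:7]1C[C@@H](Cc2ccccc2)NC[C@@H]1Cc1ccccc1)[O-:10]>>[C@:2](Oc1ccccc1)([N:7]1[C@H](CN[C@H](Cc2ccccc2)C1)Cc1ccccc1)([OH:10])OC(C)(C)C.c1ccc[c:1]([n:4]1)[OH:8]`

The forecaster pictured the pyridone as a shuttle with two working ends. I take that picture and go on with it.

The step is a proton relay by way of 2-pyridone that turns a zwitterionic tetrahedral adduct into the neutral one.

Now I read the drawing. The substrate carries a positive charge on N7 and a negative charge on O10. Both sit on C2, which also bears a tert-butoxy oxygen and a phenoxy oxygen. The pyridone has H4 on the ring atom N4, and O8 on C1. Two bonds form: O10-H4 and H7-O8. Two bonds break: N7-H7 and N4-H4. In the products both charges are gone.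

What about the height? The forecaster reasoned that the separated charges would be poorly stabilized in the gas phase. It reasoned that O10 would be a very strong base and N7 a strong acid. The forecaster expected that neutralizing this pair would release far more energy than the hydroxy form of the pyridone would cost. That driving force should hold the barrier down. It also reasoned that lost zero-point energy should trim the effective value.

And the two protons? The forecaster expected the two transfers to be asynchronous. It reasoned that O10 would pull on H4 first. That pull should give a pyridonate-like ring and a strong base toward H7. The opposite order would need a protonated pyridone, which the forecaster judged unfavourable. The forecaster expected H4 to be mostly across at the transition state, and H7 should sit closer to N7.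

I turn to the calculation. Both geometries and energies were computed with a neural network potential named OrbMol v2. Counting starts at the minimum at the start of the path, with gas-phase free energy (Grimme's treatment of low modes, at 298 K and 1 atm); at the start of the path the molecules form a single complex.

I take the energy balance of the step. Here I write down a 0.5 kcal/mol reaction energy, between the path's two minima, where the products remain together as one complex. At this level and between these minima, the step does not give the large net release of energy that the forecaster expected. The climb comes out as a 3.8 kcal/mol barrier. The blind guess of 3.0 kcal/mol for the barrier was 0.8 kcal/mol too low. The barrier starts from a single conformer and arrangement of the partners, and a lower one may exist.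

Now the geometry. I begin with the two bonds that break. The reactant has N7-H7 of length 1.04 Å at the reactant end of the path and N4-H4 at 1.04 Å in the path's first minimum. N4-H4 at the transition state, 1.37 Å, is longer than N7-H7, 1.10 Å.

I want bond orders as well. The Wiberg bond orders were computed with GFN2-xTB. For these two bonds I note N7-H7 with a bond order of 0.70 in the transition structure and N4-H4 with a bond order of 0.34. Around the heavy atoms the saddle point has C2-O10 with a bond order of 1.12, N7-C2 with a bond order of 0.80 and O8-C1 with a bond order of 1.40.

Then the two bonds that form. The product has O10-H4 at 1.00 Å at the path's product end and H7-O8 at 1.00 Å at the product end.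

I go to O10 now. The calculation shows O10-H4 with a bond order of 0.52 at the saddle and O10-H4 at 1.14 Å at the saddle point. The forecast of 1.15 Å for O10-H4 came out 0.01 Å too long.

O8 remains. The saddle point carries H7-O8 with a bond order of 0.18 and H7-O8 at 1.51 Å in the transition state. The forecast of 1.35 Å for H7-O8 turned out 0.16 Å too short. The potential mimics ωB97M-V with def2-TZVPD. To match DFT on steps of this kind, the energy of the saddle point was lowered by three tenths of a kcal/mol.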